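`CS[C:6](=[S:9])[O:5][c:7]1cccc(-c2ccccc2F)c1`

Notes to self, aryl shift. What the drawing gives: C6 carries three groups, the methylthio group, the doubly bonded sulfur S9, and O5. O5 is the link to the arene: its other neighbour is C7, a carbon of a benzene ring. That ring has one further substituent, a fluorophenyl group meta to C7, with the fluorine ortho to the bond between the two rings. The two ring neighbours of C7 both bear hydrogen.

The reaction as drawn: `CS[C:6](=[S:9])[O:5][c:7]1cccc(-c2ccccc2F)c1>>CS[C:6]([S:9][c:7]1cccc(-c2ccccc2F)c1)=[O:5]`.

As drawn, from left to right, this step is a 1,3 shift of an aryl group from oxygen to sulfur in O-aryl thiono compounds.

Reading across the two sides: C7-S9 forms and C7-O5 breaks. C7 goes from O5 to S9, and both of these atoms stay on C6. On the right-hand side, O5-C6 rises to a double bond and C6-S9 drops to a single bond. Reactant and product hold the same atoms, connected differently. The methylthio group keeps its place on C6, and the fluorophenyl group keeps its place on the arene. The labels mark C6, C7, O5 and S9; no atom of the fluorophenyl group or of the methylthio group carries one.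

Conventions for these notes. Unless something else is named, barriers are counted from the minimum at the reactant end of the path and given in electronic energy, in the gas phase, at B3LYP-D3(BJ)/def2-SVP. Bond orders are Wiberg bond orders in the IAO basis.

The atom to watch is C7, with its distances to S9 and O5. 25% into the stretch of the path in which the bonds change, the electronic energy at B3LYP-D3(BJ)/def2-SVP in the gas phase stands at 31.8 kcal/mol above the minimum at the reactant end of the path; C7-S9 is 2.45 Å long (bond order 0.21), C7-O5 is 1.65 Å long (0.73).

The top of the path is the next thing to place, with C7 between S9 and O5. Where does the transition state lie? The transition state comes at 47% of the stretch of the path in which the bonds change. How high is it? The calculation finds a 40.3 kcal/mol barrier above the minimum at the reactant end of the path, in electronic energy at B3LYP-D3(BJ)/def2-SVP in the gas phase. Right beside it goes a 41.7 kcal/mol barrier above the minimum at the reactant end of the path, in electronic energy at ωB97M-V/def2-TZVP//B3LYP-D3(BJ)/def2-SVP in the gas phase.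

Is this transition state early, central or late? At the transition state the two forming and breaking bonds stand, on average, at 53% of their change in bond order; under 40% counts as early and over 60% as late, so it is central; the per cent of the stretch measures something else, the place on the way. The path runs in one stage.

Back to C7 and its two distances, to S9 and to O5, further along the path. 77% into the stretch of the path in which the bonds change, the electronic energy at B3LYP-D3(BJ)/def2-SVP in the gas phase stands at 26.9 kcal/mol above the minimum at the reactant end of the path; C7-S9 is 2.13 Å long (bond order 0.85), C7-O5 is 2.14 Å long (0.09).

From the point at 77% of that stretch the energy has 41.0 kcal/mol yet to fall to the minimum at the product end of the path. Overall the calculation gives a -14.1 kcal/mol reaction energy between the minima at the two ends of the path, in electronic energy at B3LYP-D3(BJ)/def2-SVP in the gas phase.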